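`C[N:9](O)[C@@H:5](O)[C:4](O)=[O:3]`

Two bonds have to be made and one broken: N9-C4 forms, C5-O3 forms, and C5-N9 breaks. In the reactant `C[N:9](O)[C@@H:5](O)[C:4](O)=[O:3]` the nitrogen N9, which carries a methyl group and a hydroxyl group, is bonded to C5, a carbon bearing a hydrogen and a hydroxyl group. C5 is joined to the carboxyl carbon C4, and O3 is the doubly bonded oxygen of that carboxyl group. In the product `C[N:9](O)[C@@:4]1(O)[O:3][C@@H:5]1O` N9 stands on C4, and O3 bridges C4 and C5, so a three-membered ring of two carbons and one oxygen has closed. C4-O3 drops to a single bond in the same step. The nitrogen thus moves from one carbon to its neighbour while the oxygen reaches across in the opposite sense. At the saddle point the reacting atoms N9, C4, O3 and C5 form a ring of four atoms.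

The saddle point and the minima on both sides of it were optimised at B3LYP-D3(BJ)/def2-SVP; every other level enters as a single point on those structures. How high is the barrier of this exchange at the level of the geometries? What do the other two levels give for it, and for the energy of the product against the reactant? A convention is needed here: what follows is electronic energy at B3LYP-D3(BJ)/def2-SVP in the gas phase wherever nothing else is named, with each barrier counted from the minimum at the reactant end of the path.

For the climb to the saddle point, with the saddle point and the minima on both sides kept as optimised at B3LYP-D3(BJ)/def2-SVP, the barrier in electronic energy above the minimum at the reactant end of the path in the gas phase comes to 65.7 kcal/mol at B3LYP-D3(BJ)/def2-SVP, 65.4 kcal/mol at B3LYP/def2-SVP and 71.8 kcal/mol at M06-2X/def2-TZVP.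

The reaction energies come next, in the same order of levels. The level of the geometries yields a reaction energy in electronic energy between the minima at the two ends of the path at B3LYP-D3(BJ)/def2-SVP in the gas phase that comes to 34.5 kcal/mol. The single point with the same basis set has a reaction energy in electronic energy between the minima at the two ends of the path at B3LYP/def2-SVP//B3LYP-D3(BJ)/def2-SVP in the gas phase that comes to 33.4 kcal/mol. The remaining level returns a reaction energy in electronic energy between the minima at the two ends of the path at M06-2X/def2-TZVP//B3LYP-D3(BJ)/def2-SVP in the gas phase that comes to 29.9 kcal/mol.

Now the shifts of the barrier against the level of the geometries. Going from B3LYP-D3(BJ)/def2-SVP to B3LYP/def2-SVP//B3LYP-D3(BJ)/def2-SVP, in electronic energy in the gas phase, moves the barrier, counted from the minimum at the reactant end of the path, by 0.3 kcal/mol, which counts as about the same. Going from B3LYP-D3(BJ)/def2-SVP to M06-2X/def2-TZVP//B3LYP-D3(BJ)/def2-SVP, in electronic energy in the gas phase, raises the barrier, counted from the minimum at the reactant end of the path, by 6.1 kcal/mol.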